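`c1ccc([C:1]#[N+:5][CH2-:6])cc1.NC(=O)[CH:4]=[CH2:7]`

Bonds to make: C1-C4 forms and C6-C7 forms, while C4-C7 drops to a single bond. Nothing is drawn as breaking. The whole step, with labels, is `c1ccc([C:1]#[N+:5][CH2-:6])cc1.NC(=O)[CH:4]=[CH2:7]>>NC(=O)[C@H:4]1[C:1](c2ccccc2)=[N:5][CH2:6][CH2:7]1`.

One molecule is `c1ccc([C:1]#[N+:5][CH2-:6])cc1`. Reading along its chain: a phenyl group on C1, a triple bond from C1 to N5, and a single bond from N5 to C6. N5 carries the formal plus charge. C6 carries the formal minus charge and two hydrogens. C1 has no hydrogen, and its one substituent is the phenyl group. So the reacting atoms at the two ends of this chain are C1 and C6, with N5 between them.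

The other molecule is acrylamide, `NC(=O)[CH:4]=[CH2:7]`. Its carbon-carbon double bond joins C4 and C7. C7 is a bare methylene end with two hydrogens. C4 carries one hydrogen and the carboxamide group, whose carbonyl carbon is bonded directly to C4. The amide nitrogen has two hydrogens and takes no part in the bond changes as drawn.

The product is `NC(=O)[C@@H]1CCN=C1c1ccccc1`, a five-membered ring of four carbons and one nitrogen. With labels it is `NC(=O)[C@H:4]1[C:1](c2ccccc2)=[N:5][CH2:6][CH2:7]1`. Walking round the ring from the amide-bearing carbon gives C4, C1, N5, C6, C7 and back to C4. The phenyl group stays on C1, which now has a double bond to N5. The carboxamide group stays on C4, which keeps its hydrogen and is drawn as a stereocentre. C6 and C7 are ring methylene carbons with no substituent on either. N5 has no hydrogen, and the product carries no formal charges.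

For this reaction's class there is a card, counted over 36 reactions that we computed ourselves; as drawn, each is a 1,3-dipolar cycloaddition of a nitrile ylide to an alkene, and each has a path that joins its two ends; all of them are computed here along the path that bonds the substituted carbon of the alkene to the nitrile carbon of the dipole, and pair a nitrile ylide with a 1,1-disubstituted alkene or a monosubstituted alkene. A barrier counts from the separated molecules; all energies are electronic, at ωB97M-V/def2-TZVP//B3LYP-D3(BJ)/def2-SVP in the gas phase. From 0.2 kcal/mol to 10.2 kcal/mol run the middle eight tenths of the card's barriers; the median of all is 4.7 kcal/mol. How far such an estimate carries, the members show: left out in turn and given the median of the others, they are missed by 3.7 kcal/mol on the mean; for 22% of them the estimate lies within two kcal/mol. The card's estimate for this reaction, made without it, comes to 4.9 kcal/mol. Calculated, the barrier is 0.8 kcal/mol. Among the card's barriers this one lies inside the span that holds eight of ten. The estimate is 4.1 kcal/mol too high; this miss is about as large as the card's mean error, 3.7 kcal/mol. At the saddle point, for C1-C4 eight of ten of the card's reactions have 2.39 Å to 2.56 Å, the card estimates 2.48 Å, and the calculation gives 2.53 Å; for C6-C7 eight of ten of the card's reactions have 2.36 Å to 2.51 Å, the card estimates 2.44 Å, and the calculation gives 2.41 Å. Judged by how far the bond changes have come, the transition state is early.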